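`CC(C)Cc1cc[c:7]([O:9]/[CH:4]=[N:2]/C)nc1`

Let us start with what is on the board. C7 is a ring carbon of a pyridine, and it sits right beside the ring nitrogen. O9 hangs on C7, and C4 carries O9, one hydrogen and a double bond to N2. N2 bears a methyl group. Across the ring from C7 stands an isobutyl group, away from the reacting atoms. We write the step as drawn: `CC(C)Cc1cc[c:7]([O:9]/[CH:4]=[N:2]/C)nc1>>CC(C)Cc1cc[c:7]([N:2](C)[CH:4]=[O:9])nc1`. The step drawn here, read from left to right, is a Chapman rearrangement. Comparing the two sides, we see that C7-N2 forms and C7-O9 breaks. C4-N2 drops to a single bond and O9-C4 rises to a double bond.

What would one expect from these structures alone? The forecaster reasoned that N2 would attack C7 while O9 gave way. It reasoned that the ring nitrogen beside C7 should make that attack easier than on a plain benzene ring. The forecaster judged that the constraint of the geometry would offset part of that ease. The forecaster expected C7-N2 to be substantially formed before C7-O9 had lengthened much. The path should show a first phase like addition to the ring and a second phase in which O9 departs, with a single saddle point between them. The transition state should lie roughly midway. The forecaster guessed a value for the barrier as well.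

Now we walk the path from the reactant end. For the energies on our board, unless something else is named, barriers are counted from the minimum at the reactant end of the path and given in electronic energy, in the gas phase, at B3LYP-D3(BJ)/def2-SVP. Bond orders are Wiberg bond orders in the IAO basis. Our eyes go to C7-N2 and C7-O9. 4% into the stretch of the path in which the bonds change, the electronic energy at B3LYP-D3(BJ)/def2-SVP in the gas phase stands at 20.7 kcal/mol above the minimum at the reactant end of the path; C7-N2 is 2.21 Å long (bond order 0.08), C7-O9 is 1.44 Å long (0.89).

Where does the transition state lie? The transition state comes at 36% of the stretch of the path in which the bonds change. The blind forecast that the transition state would be central holds: early or late is judged here by the bond orders: on average the two forming and breaking bonds have come 45% of their way at the transition state (early under 40%, late over 60%), which makes it central; the place on the way, in per cent of the stretch, is a second measure.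

How do C7-O9 and C7-N2 stand against each other at that saddle point? At the transition state, C7-O9 and C7-N2 are about equally far along. Each of the two bonds can also be timed on its own. C7-N2 has made half of its change by 39% of the stretch of the path in which the bonds change; C7-O9 has made half of its change by 38% of that stretch. The sequence: the blind forecast that C7-N2 would change before C7-O9 along the path stays open: the calculation does not settle it. On the shape of the path, the forecast that the path would run in two stages does not hold: the path runs in one stage.

How high is the saddle point? The calculation gives a 41.4 kcal/mol barrier in electronic energy above the minimum at the reactant end of the path at ωB97M-V/def2-TZVP//B3LYP-D3(BJ)/def2-SVP in the gas phase. Beside it stands a 39.6 kcal/mol barrier in electronic energy above the minimum at the reactant end of the path at B3LYP-D3(BJ)/def2-SVP in the gas phase. The blind forecast of 32.0 kcal/mol for the barrier in electronic energy above the minimum at the reactant end of the path at B3LYP-D3(BJ)/def2-SVP in the gas phase proved 7.6 kcal/mol too low.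

Beyond the saddle point we turn back to C7-O9 and C7-N2. 49% into the stretch of the path in which the bonds change, the electronic energy at B3LYP-D3(BJ)/def2-SVP in the gas phase stands at 33.5 kcal/mol above the minimum at the reactant end of the path; C7-N2 is 1.74 Å long (bond order 0.68), C7-O9 is 1.91 Å long (0.29). At 49% of that stretch the path is not yet at its end: the energy there lies 58.4 kcal/mol above the minimum at the product end of the path. The step comes to a -24.9 kcal/mol reaction energy in electronic energy between the minima at the two ends of the path at B3LYP-D3(BJ)/def2-SVP in the gas phase.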